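`CO[C:6]([O:4][CH2:1][C:5](c1ccccc1)=[CH2:7])=[S:9]>>CO[C:6](=[O:4])[S:9][CH2:7][C:5](c1ccccc1)=[CH2:1]`

`CO[C:6]([O:4][CH2:1][C:5](c1ccncc1)=[CH2:7])=[S:9]>>CO[C:6](=[O:4])[S:9][CH2:7][C:5](c1ccncc1)=[CH2:1]`

The pair shown is made of two reactions of a single class: from left to right as drawn, a [3,3] rearrangement of an O-allylic thiono compound to the S-allylic thiolo compound, drawn as one step each time.

The single change between the two structures is the group on C5: a phenyl ring in the phenyl member, a 4-pyridyl ring in the 4-pyridyl member. On the left-hand side of each reaction stands the thiono compound. There C6 bears a methoxy group, a double bond to S9 and a single bond to O4; O4 is bonded to the methylene carbon C1, C1 to C5, and C5 carries a double bond to the terminal methylene carbon C7. On the right-hand side stands the thiolo compound. There C6 has a double bond to O4 and a single bond to S9, S9 is bonded to the methylene carbon C7, and C5 carries a double bond to the terminal methylene carbon C1. In both members S9-C7 forms and O4-C1 breaks. C6-O4 rises to a double bond and S9-C6 drops to a single bond. C1-C5 rises to a double bond and C5-C7 drops to a single bond. On both sides the varied ring is bonded directly to C5, an atom whose bonds change; the nitrogen of the 4-pyridyl ring stands further off, opposite the ring carbon attached to C5.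

Lower means more negative or less positive, and a lower member is named only where the two differ by more than 1.0 kcal/mol; the level B3LYP-D3(BJ)/def2-SVP and electronic energy are common to the four reaction energies; either member's reaction energy is a difference between the reactant and the product, each at its lowest located minimum: right-hand side less left-hand side; reactants and products keep their gas-phase structures, and the solvent model is applied to these in a single-point calculation.

In the gas phase, -15.0 kcal/mol is computed as the reaction energy of the phenyl member, -17.9 kcal/mol as that of the 4-pyridyl member: the 4-pyridyl member is lower in reaction energy by 2.9 kcal/mol.

In a conductor-like polarizable continuum model of acetonitrile the reaction energy of the phenyl member is -14.4 kcal/mol and that of the 4-pyridyl member -16.5 kcal/mol: a difference of 2.1 kcal/mol, and the 4-pyridyl member lies lower.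

Run the 4-pyridyl member's reaction forwards and the phenyl member's backwards, on paper: the energy of that exchange is the 4-pyridyl member's reaction energy less the phenyl member's.

The shifts from the gas phase to the conductor-like model of acetonitrile are +0.6 kcal/mol (the phenyl member) and +1.4 kcal/mol (the 4-pyridyl member); with its sign, the difference is -2.9 kcal/mol before and -2.1 kcal/mol after the change, 0.8 kcal/mol apart.

For this class the count runs over 143 pairs, which draw on 121 reactions: a reaction energy shifts by 0.4 kcal/mol in the median, a difference by 0.3 kcal/mol (sizes only); eight in ten differences change by 0.6 kcal/mol at most; of 64 pairs with a lower member in the gas phase, that member is still the lower in the conductor-like model of acetonitrile in 52, the other one in none, and the call is too close in 12; this pair was itself counted.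

If a further pair from the class is to be judged, the difference in the gas phase serves as the estimate in the conductor-like model of acetonitrile, to within 0.6 kcal/mol eight times out of ten; the lower member stays the lower in 52 of 64 pairs that can be ranked; one reaction energy alone shifts by 0.4 kcal/mol in the median, more than the 0.3 kcal/mol of a difference but short of double; agreement between the two settings is counted; the accuracy of the continuum model is a separate matter.

The rule, applied to this pair, misses by 0.8 kcal/mol, outside the 0.6 kcal/mol allowed; the ranking is the same both times: the 4-pyridyl member lies lower in the gas phase and in the conductor-like model of acetonitrile.

How often such an estimate holds was counted on some computed cases of the class; for further cases it may hold less often.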